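`C[C:9](C)=[O+:4][O-:1].C[NH:6]C`

Two methyl groups sit on C9 of the left-hand molecule, and two methyl groups and the hydrogen H6 sit on N6 of its partner, as drawn in `C[C:9](C)=[O+:4][O-:1].C[NH:6]C>>C[C:9](C)([O:4][OH:1])[N:6](C)C`. The step drawn here, read from left to right, is an addition of an N-H bond across a carbonyl oxide. The carbonyl oxide `C[C:9](C)=[O+:4][O-:1]` is a chain of three atoms, C9, O4 and O1, with a double bond from C9 to O4, a formal plus charge on O4 and a formal minus charge on O1. Its partner `C[NH:6]C` is a neutral secondary amine, dimethylamine. The right-hand side is one neutral molecule, `C[N:6](C)[C:9](C)(C)[O:4][OH:1]`, with an amine nitrogen and a hydroperoxide group on C9. Two bonds are new there: C9-N6 forms between the carbon of the carbonyl oxide and the amine nitrogen, and O1-H6 forms at the end oxygen. The N-H bond N6-H6 breaks. C9-O4 drops to a single bond, and the formal charges on O4 and O1 are gone. Geometries, harmonic frequencies and energies are all computed at B3LYP-D3(BJ)/def2-SVP in the gas phase; throughout this class two molecules become one; both reaction energies are differences between the separate, relaxed molecules of the two sides, product side less reactant side; ideal gases, 1 atm for each species, 298.15 K: so the free energies are defined; the entropy term is the step's change of entropy times minus the temperature, and entropy that is lost gives that term a plus sign. This step's reaction energy: -42.0 kcal/mol in electronic energy, -25.2 kcal/mol in free energy; the correction is +16.8 kcal/mol. +14.1 kcal/mol is the entropy term by itself: two freely moving molecules have become one, which trades translation and rotation for vibration; zero-point energy and thermal enthalpy make up the other +2.7 kcal/mol of the correction. Over all 30,148 computed steps in which two molecules become one, whatever their class, none larger than 28 non-hydrogen atoms, the corrections have their median at +18.1 kcal/mol; +16.0 kcal/mol to +19.8 kcal/mol holds four in five; so the rule by the count of molecules reads, for a step of no known class: its electronic reaction energy plus 18.1 kcal/mol, with 2.1 kcal/mol as the margin. The margin is too narrow for some kinds of joining, though, whose correction is only about 15 kcal/mol. Counting this class alone, 41 steps give a median correction of +15.8 kcal/mol, four in five between +13.9 kcal/mol and +17.2 kcal/mol; the step told here stands inside that range. The class's own rule puts the reaction energy in free energy of a further step of the class at its electronic reaction energy plus 15.8 kcal/mol, margin 1.9 kcal/mol, that range's farthest reach from its median, which covers at least four in five of the counted steps; the margins told here describe the correction's spread, not the reaction energy's accuracy. This step by the count of molecules: -23.9 kcal/mol, against -25.2 kcal/mol from the calculation, a gap of 1.3 kcal/mol, inside the count's margin of 2.1 kcal/mol. The class's rule, worked likewise: -42.0 kcal/mol plus 15.8 kcal/mol gives -26.2 kcal/mol, and that lies 1.0 kcal/mol from the computed -25.2 kcal/mol, inside the class's margin of 1.9 kcal/mol; here the class's rule comes nearer.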